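The reactant `C[C:4]1=[C:2](Oc2ccccc2)[CH2:9][S:8](=O)(=O)[CH2:5]1` is a five-membered ring that holds one sulfur and four carbons. The sulfur, S8, carries two oxygens and is bonded to two methylene carbons, C9 and C5. Beside these methylene ends stand the two alkene carbons: C2, bonded to C9, bears the phenoxy group, and C4, bonded to C5, bears the methyl group. Neither substituent sits on a carbon bonded to sulfur. The drawn products fix the bookkeeping. C9-S8 and C5-S8 break, C9-C2 and C4-C5 each rise to a double bond, and C2-C4 drops to a single bond, which leaves the diene `C=C(C)C(=C)Oc1ccccc1` and sulfur dioxide, `O=S=O`.

The forecaster reasoned that six electrons move in a closed loop here, so the step should be a single pericyclic event with one saddle point and no intermediate. The forecaster reasoned that the barrier would come from two sigma bonds to sulfur, which would have to stretch before the pi system of the diene was well formed. The phenoxy oxygen was thought to feed electron density into C2. The forecaster argued that loosening C9-S8 first would spread positive character over C9, C2 and C4, where that oxygen could stabilize it, but this was mistaken: the oxygen would sit on the middle carbon of that allyl unit, where it cannot share the charge by resonance. The forecaster also wrongly held that loosening C5-S8 first would leave the oxygen at a less helpful position (it would sit on an end carbon of the allyl unit, the more helpful place), and so expected C9-S8 to stretch ahead of C5-S8. The forecaster assumed that the step would run strongly downhill yet need considerable stretching before the conjugation of the diene paid back. It concluded that the transition state would lie roughly midway.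

Two conventions apply from here on. Unless something else is named, an energy here is an electronic energy at B3LYP-D3(BJ)/def2-SVP in the gas phase, and a barrier is counted from the minimum at the reactant end of the path. Throughout, by bond order is meant the Wiberg bond order in the IAO basis.

Near the reactant end of the stretch, the two bonds to sulfur are what there is to look at in the molecule. At 3% of the stretch of the path in which the bonds change the electronic energy at B3LYP-D3(BJ)/def2-SVP in the gas phase is 7.5 kcal/mol above the minimum at the reactant end of the path, with C9-S8 at 1.86 Å (bond order 0.72), C5-S8 at 1.91 Å (0.69).

The next thing to locate is the saddle point on this path. The transition state comes at 48% of the stretch of the path in which the bonds change. The blind forecast that the transition state would be central holds: judged by how far the bond changes have come, the transition state is central.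

Its height is the next question. The calculation gives a 19.5 kcal/mol barrier in electronic energy above the minimum at the reactant end of the path at B3LYP-D3(BJ)/def2-SVP in the gas phase. Beside it stands a 33.9 kcal/mol barrier in electronic energy above the minimum at the reactant end of the path at ωB97M-V/def2-TZVP//B3LYP-D3(BJ)/def2-SVP in the gas phase. The blind forecast of 33.0 kcal/mol for the barrier in electronic energy above the minimum at the reactant end of the path at B3LYP-D3(BJ)/def2-SVP in the gas phase came out 13.5 kcal/mol too high.

What of the sequence of the two bonds to sulfur? C5-S8 is half changed at 41% of the stretch of the path in which the bonds change, and C9-S8 is half changed at 57% of that stretch. At the transition state, C5-S8 is further along than C9-S8. The blind forecast that C9-S8 would change before C5-S8 along the path has the numbers leaning against it: they put C5-S8 ahead, though not by enough on every measure for a firm call.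

How many stages does the path have? The forecast that the path would run in one stage holds: along the path the bonds change in one stage.

The remaining place to inspect lies near the product end of the stretch, and the same pair of bonds to sulfur is again the thing to read. At 97% of the stretch of the path in which the bonds change the electronic energy at B3LYP-D3(BJ)/def2-SVP in the gas phase is 7.5 kcal/mol above the minimum at the reactant end of the path, with C9-S8 at 2.61 Å (bond order 0.13), C5-S8 at 2.91 Å (0.04).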